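Notes to self on one step, straight from the drawing: `C=[C:9](N)[CH2:5][C-:1]=[NH2+:8]>>C=[C:9](N)[C:1]([NH2:8])=[CH2:5]`. On the left, C1 carries the formal negative charge and has a double bond to N8, which carries the formal positive charge and two hydrogens. Next to C1 stands C5, a methylene carbon, and C5 is joined to C9. C9 bears an amino group and a methylene end through a double bond. On the right, both formal charges are gone: C9 is joined directly to C1, N8 is an amino nitrogen on C1, and C5 is a methylene end. Reading across, C1-C9 forms and C9-C5 breaks, so C9, with its amino group and its methylene end, moves from C5 to C1. In the same step, C1-N8 drops to a single bond and C1-C5 rises to a double bond. At the saddle point, three of the four labelled atoms form a ring, and a bond that changes lies outside it.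

The saddle point and the minima on both sides were optimised at B3LYP-D3(BJ)/def2-SVP; every other level here is a single point on those geometries. What does it cost to get C9 across at the level where the geometry was found? What does the step give back between its two ends? And once the structures stay put and only the level changes, how far do those numbers differ?

Unless something else is named, an energy here is an electronic energy at B3LYP-D3(BJ)/def2-SVP in the gas phase, and a barrier is counted from the minimum at the reactant end of the path. The calculation finds a 40.8 kcal/mol barrier in electronic energy above the minimum at the reactant end of the path at B3LYP-D3(BJ)/def2-SVP in the gas phase for this shift. For the whole step, the path has a reaction energy in electronic energy between the minima at the two ends of the path at B3LYP-D3(BJ)/def2-SVP in the gas phase that comes to -33.1 kcal/mol.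

Now the first single point: M06-2X/def2-TZVP, on the unchanged structures. Here the step has a 40.5 kcal/mol barrier in electronic energy above the minimum at the reactant end of the path at M06-2X/def2-TZVP//B3LYP-D3(BJ)/def2-SVP in the gas phase. How far is that from the first barrier? In electronic energy in the gas phase, the change from B3LYP-D3(BJ)/def2-SVP to M06-2X/def2-TZVP//B3LYP-D3(BJ)/def2-SVP moves the barrier, counted from the minimum at the reactant end of the path, by 0.2 kcal/mol, which counts as about the same. The two ends of the path now give a reaction energy in electronic energy between the minima at the two ends of the path at M06-2X/def2-TZVP//B3LYP-D3(BJ)/def2-SVP in the gas phase that comes to -32.5 kcal/mol.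

Then the second single point: ωB97M-V/def2-TZVP, on those structures again. This time the step has a 42.7 kcal/mol barrier in electronic energy above the minimum at the reactant end of the path at ωB97M-V/def2-TZVP//B3LYP-D3(BJ)/def2-SVP in the gas phase. And the shift? In electronic energy in the gas phase, the change from B3LYP-D3(BJ)/def2-SVP to ωB97M-V/def2-TZVP//B3LYP-D3(BJ)/def2-SVP raises the barrier, counted from the minimum at the reactant end of the path, by 2.0 kcal/mol. For the two ends, the last entry in these notes is a reaction energy in electronic energy between the minima at the two ends of the path at ωB97M-V/def2-TZVP//B3LYP-D3(BJ)/def2-SVP in the gas phase that comes to -30.5 kcal/mol.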